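`c1ccc([N-:1][N+:8]#[CH:4])cc1.c1coc([C:3]#[N:7])n1>>c1ccc(-[n:1]2[n:8][cH:4][n:7][c:3]2-c2ncco2)cc1`

`c1ccc([N-:1][N+:8]#[CH:4])cc1.FC(F)(F)[C:3]#[N:7]>>FC(F)(F)[c:3]1[n:1](-c2ccccc2)[n:8][cH:4][n:7]1`

The two reactions shown share their class: either one, taken from left to right as drawn, is a 1,3-dipolar cycloaddition of a nitrile imine to a cyano group.

The single change between the two reactions is the group on C3: the oxazol-2-yl member carries an oxazol-2-yl ring there, bound through the ring carbon between its oxygen and its nitrogen, and the trifluoromethyl member carries a trifluoromethyl group, bound through its carbon. Two molecules stand on the left-hand side of each member. One is common to both members: a chain of N1, N8 and C4, with a phenyl ring and a negative formal charge on N1, a positive formal charge on N8, a triple bond between N8 and C4, and a hydrogen on C4. The other holds the cyano group, in which C3 and N7 are joined by a triple bond. One molecule stands on the right-hand side of each member, with a five-membered ring that runs through N1, N8, C4, N7 and C3 and closes back on N1; it has no formal charges. The right-hand side has two bonds that the left-hand side has not: C4-N7 and N1-C3, each joining atoms of the two separate molecules. Gone are the two triple bonds: C4-N8 and N7-C3 each remain as a bond of the ring, and neither is triple. The varied group sits directly on C3 on both sides, an atom whose bonds change: on the cyano carbon at the left, on the ring carbon bound to N1 at the right.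

Two reaction energies within 1.0 kcal/mol of each other are too close to call; otherwise the more negative one is named as the lower; a reaction energy is, for both members, the difference between the separate, relaxed molecules of the two sides, left-hand side subtracted from right-hand side; the four numbers rest on the structures optimised at B3LYP-D3(BJ)/def2-SVP, on which the harmonic frequencies are computed at the same level; the level B3LYP-D3(BJ)/def2-SVP and the gas phase are common to the four reaction energies; the conditions behind a free energy are an ideal gas at 1 atm for each molecule, and 298.15 K; where two molecules become one, the free motion of two is traded for vibration in one, and the entropy so lost puts the reaction energy in free energy above the electronic one.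

In electronic energy, -82.4 kcal/mol is computed as the reaction energy of the oxazol-2-yl member, -86.7 kcal/mol as that of the trifluoromethyl member: the trifluoromethyl member is lower in reaction energy by 4.3 kcal/mol.

The oxazol-2-yl member's reaction energy in free energy amounts to -63.8 kcal/mol, the trifluoromethyl member's to -67.7 kcal/mol; the difference comes to 3.9 kcal/mol, and the lower value belongs to the trifluoromethyl member.

Run the trifluoromethyl member's reaction forwards and the oxazol-2-yl member's backwards, on paper: the energy of that exchange is the trifluoromethyl member's reaction energy less the oxazol-2-yl member's.

From electronic energy to free energy, +18.6 kcal/mol is the shift of the oxazol-2-yl member's reaction energy and +19.0 kcal/mol that of the trifluoromethyl member's; with its sign, the difference is -4.3 kcal/mol before and -3.9 kcal/mol after the change, 0.4 kcal/mol apart.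

In this class, where 30 pairs of 34 reactions are counted, 0.4 kcal/mol is the median size of a difference's change, 19.2 kcal/mol that of a reaction energy's shift; in eight pairs out of ten the change is 1.1 kcal/mol or less; ranking is possible in electronic energy for 20 pairs: in free energy the ranking comes out the same in 19, opposite in none, too close to call in 1; the pairs counted for the class include this pair.

In the case of one more pair from this class, the difference in electronic energy serves as the estimate in free energy, to within 1.1 kcal/mol eight times out of ten; of the 20 ranked pairs the ranking survives in 19; one reaction energy alone shifts by 19.2 kcal/mol in the median, at least double the 0.4 kcal/mol of a difference; agreement between the two settings is counted; the accuracy of the harmonic treatment is a separate matter.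

Carried over unchanged, this pair's difference would be off by 0.4 kcal/mol, within the 1.1 kcal/mol allowed; and the trifluoromethyl member keeps the lower reaction energy from electronic energy to free energy.

How often such an estimate holds was counted on some computed cases of the class; for further cases it may hold less often.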